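Question: for the addition of `C/[N+:8]([CH2-:7])=[CH:5]\C#N` to `CS[C:1]#[C:9]C`, which gives `CS[C:1]1=[C:9](C)[C@@H:5](C#N)[N:8](C)[CH2:7]1`, follow the bond changes along the computed path and state where the transition state lies and how high it is.

Answer. Two bonds have to be made. C5-C9 forms, and C7-C1 forms. No bond is broken outright. C5 is the carbon of the first reactant that carries the cyano group, and C7 is its methylene end, drawn with the negative charge; between them stands N8, drawn with the positive charge and bearing a methyl group. In the second reactant C1 is the alkyne carbon that holds the methylthio group, and C9 is the alkyne carbon that holds the methyl group. C9-C1 is drawn as a triple bond in the alkyne and as a double bond in the product, and C5-N8 is drawn as a double bond in the first reactant and as a single bond in the product. C5 is joined to C9 and C7 to C1, so a ring closes; as drawn, the product ring has five members, one of them nitrogen, and the formal charges are gone.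

Three things are open. How are the two new bonds placed relative to each other along the path? Where on the path does the transition state lie? How high is the barrier?

Two conventions are needed for what follows. For the bonds, bond orders are Wiberg bond orders in the IAO basis. For the energies, unless something else is named, an energy here is an electronic energy at B3LYP-D3(BJ)/def2-SVP in the gas phase, and a barrier is counted from the complex of the two partners.

The place to look on the way up is the pair of gaps between the two molecules, from C5 to C9 and from C7 to C1. In the calculation, at 26% of the stretch of the path in which the bonds change the electronic energy at B3LYP-D3(BJ)/def2-SVP in the gas phase is 6.7 kcal/mol above the complex of the two partners, with C5-C9 at 2.57 Å (bond order 0.14), C7-C1 at 2.50 Å (0.16).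

Next comes the top of the profile. Where does it stand? According to the computed path, the transition state comes at 33% of the stretch of the path in which the bonds change. Measured on the bonds themselves, judged by how far the bond changes have come, the transition state is early.

How do the two new bonds stand to each other at that point? There, C7-C1 and C5-C9 are about equally far along at the transition state. Does the path show any separate phases? In the calculation, along the path the bonds change in one stage. The midpoints of the two bonds can be placed as well: C5-C9 is half changed at 57% of the stretch of the path in which the bonds change, and C7-C1 is half changed at 53% of that stretch.

Now the height. The geometry's own level yields a 7.1 kcal/mol barrier in electronic energy above the complex of the two partners at B3LYP-D3(BJ)/def2-SVP in the gas phase. The second level, applied to the same geometries, yields a 7.7 kcal/mol barrier in electronic energy above the complex of the two partners at ωB97M-V/def2-TZVP//B3LYP-D3(BJ)/def2-SVP in the gas phase.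

What remains is the product end of the path, where the thing to look at is again the two ring-closing contacts and the energy that goes with them. Close to the end, at 97% of the stretch of the path in which the bonds change the electronic energy at B3LYP-D3(BJ)/def2-SVP in the gas phase is 42.2 kcal/mol below the complex of the two partners, with C5-C9 at 1.69 Å (bond order 0.88), C7-C1 at 1.59 Å (0.95).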